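What is the barrier of the step `C[C:10]1=[CH:9][CH2:3][CH:7]=[C:5](c2ccc([N+](=O)[O-])cc2)[CH2:11]1>>C[c:10]1[cH:9][cH:3][cH:7][c:5](-c2ccc([N+](=O)[O-])cc2)[cH:11]1.[H][H]`, and what does its transition state look like?

The forecaster thought of a single event: both carbon-hydrogen bonds would break in one step and the hydrogen-hydrogen bond would form in that same step. The step drawn here, read from left to right, is a loss of dihydrogen from a cyclohexa-1,4-diene to an arene. The ring of `C[C:10]1=[CH:9][CH2:3][CH:7]=[C:5](c2ccc([N+](=O)[O-])cc2)[CH2:11]1` has six members. C3 and C11 are its two saturated carbons and stand opposite each other, with H3 on C3 and H11 on C11. The double bonds of the ring are C9-C10 and C5-C7. A methyl group sits on C10 and a nitrophenyl group sits on C5. On the product side stand the arene `C[c:10]1[cH:9][cH:3][cH:7][c:5](-c2ccc([N+](=O)[O-])cc2)[cH:11]1` and `[H][H]`, which holds H3 and H11.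

The forecaster judged both groups too remote from the breaking bonds to shift the barrier by more than a marginal amount. It reasoned that the barrier would therefore lie close to that of the unsubstituted parent. It argued that the barrier should come from two carbon-hydrogen bonds, which it mistook for strong ones (both are doubly allylic and unusually weak) and which would have to be stretched before the hydrogen-hydrogen bond was substantially formed. At the saddle point H3-C3 and C11-H11 would each be clearly stretched. The forecaster pictured H3-H11 there as longer than in free dihydrogen but already a real bond. The forecaster concluded that the transition state would be central.

Now to the calculation. Unless something else is named, an energy here is an electronic energy at ωB97X-D/def2-TZVP on geometries from B3LYP-D3(BJ)/def2-SVP in the gas phase, and a barrier is counted from the reactant at its lowest located minimum. The calculation gives a barrier in electronic energy above the reactant at its lowest located minimum at ωB97X-D/def2-TZVP//B3LYP-D3(BJ)/def2-SVP in the gas phase that comes to 51.6 kcal/mol. The blind forecast of 44.0 kcal/mol for the barrier in electronic energy above the reactant at its lowest located minimum at ωB97X-D/def2-TZVP//B3LYP-D3(BJ)/def2-SVP in the gas phase was 7.6 kcal/mol too low. For the two sides of the step it has a reaction energy in electronic energy between the separate, relaxed molecules of the two sides at ωB97X-D/def2-TZVP//B3LYP-D3(BJ)/def2-SVP in the gas phase that comes to 2.6 kcal/mol.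

The geometry comes next, starting at C3. The optimised structures pair H3-C3 measuring 1.11 Å at the reactant end of the path with H3-C3 measuring 1.51 Å at the transition state. The forecast of 1.48 Å for H3-C3 was 0.03 Å too short, which counts as a hit. Across the ring stand C11-H11 measuring 1.11 Å at the reactant end of the path and C11-H11 measuring 1.50 Å at the transition state. H3-C3 at the transition state, 1.51 Å, and C11-H11, 1.50 Å, are about the same. The new bond between the two hydrogens remains, and here the computed path sets H3-H11 measuring 0.76 Å at the product end of the path beside H3-H11 measuring 1.03 Å at the transition state. The forecast of 1.02 Å for H3-H11 was 0.01 Å too short, which counts as a hit.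

How far has each bond come? The bond orders are of Wiberg's kind, in the IAO basis and the charges are IAO charges, at B3LYP-D3(BJ)/def2-SVP. The departing H3 has 0.14 e on H3 at the reactant end of the path and 0.03 e on H3 at the transition state. Its carbon has -0.24 e on C3 at the reactant end of the path and -0.15 e on C3 at the transition state. The departing H11 has 0.13 e on H11 at the reactant end of the path and 0.03 e on H11 at the transition state. Its carbon has -0.25 e on C11 at the reactant end of the path and -0.16 e on C11 at the transition state.

The bond order of H3-C3 at the transition state, 0.45, and that of C11-H11, 0.46, are about the same, and the new bond stands as H3-H11 with a bond order of 0.43 at the transition state. Around C3 the ring has C3-C9 with a bond order of 1.19 and C3-C7 with a bond order of 1.21. Around C11 it has C10-C11 with a bond order of 1.17 and C11-C5 with a bond order of 1.16. The two drawn double bonds appear as C9-C10 with a bond order of 1.67 and C5-C7 with a bond order of 1.61.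

H3-C3 has made 51% of its change in bond order, and C11-H11 has made 50% of its change in bond order. H3-H11 has made 43% of its change in bond order. H3-C3 and C11-H11 are about equally far along at the transition state. Along the path H3-C3 and C11-H11 change together, and along the path the bonds change in one stage. The three forming and breaking bonds have made 48% of their change in bond order on average at the transition state. The blind forecast that the transition state would be central holds: the transition state is central.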